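`C[C@@H:8]1[CH:3]=[C:6](c2ccccc2Cl)[CH2:1][N:7]=[N:5]1`

Notes to self, reading the drawing first: a methyl group and one hydrogen sit on C8, a chlorophenyl ring with its chlorine ortho sits on C6, C3 carries only a hydrogen, and C1 is a plain methylene, all in `C[C@@H:8]1[CH:3]=[C:6](c2ccccc2Cl)[CH2:1][N:7]=[N:5]1>>C/[CH:8]=[CH:3]\[C:6](c1ccccc1Cl)=[CH2:1].[N:7]#[N:5]`. The reactant is a six-membered ring with two adjacent nitrogens joined by a double bond. C8 is bonded to N5 and C1 is bonded to N7, while C3 and C6 share the ring's carbon-carbon double bond.

What has to change can be read straight off both sides. C8-N5 and C1-N7 break. N7-N5 rises to a triple bond and leaves as dinitrogen. C8-C3 and C6-C1 rise to double bonds, and C3-C6 drops to a single bond. As drawn, from left to right, this step is a retro-Diels-Alder loss of dinitrogen from a 3,6-dihydropyridazine to a diene.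

Before any numbers, the forecaster's line of thought. The forecaster assumed that C8-N5 and C1-N7 would break at the same time. It pictured an early transition state with both carbon-nitrogen bonds partly broken. The forecaster reasoned that the weak pi bond of the azo unit would turn into the new triple bond and make the fragmentation easy. The forecaster expected the methyl group on C8 to ease the barrier a little. For the energy of the whole step, the forecaster reasoned that the strong triple bond of dinitrogen and the conjugated diene would supply the driving force. The aryl ring on C6 should add conjugation to the product, and the ortho chlorine should weaken that conjugation a bit by twisting the ring.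

Now the energies: barriers are counted from the reactant at its lowest located minimum; unless something else is named they are given in electronic energy, in the gas phase, at ωB97M-V/def2-TZVP//B3LYP-D3(BJ)/def2-SVP. The climb from `C[C@@H]1C=C(c2ccccc2Cl)CN=N1` to the saddle point comes out as a 19.0 kcal/mol barrier in electronic energy above the reactant at its lowest located minimum at ωB97M-V/def2-TZVP//B3LYP-D3(BJ)/def2-SVP in the gas phase. The blind forecast of 27.0 kcal/mol for the barrier in electronic energy above the reactant at its lowest located minimum at ωB97M-V/def2-TZVP//B3LYP-D3(BJ)/def2-SVP in the gas phase lies 8.0 kcal/mol over the calculated value.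

Next, the same geometries under other levels: the barrier in electronic energy above the reactant at its lowest located minimum in the gas phase, always with the saddle point and the minima on both sides as optimised at B3LYP-D3(BJ)/def2-SVP, comes to 15.2 kcal/mol at B3LYP-D3(BJ)/def2-SVP, 13.4 kcal/mol at B3LYP-D3(BJ)/def2-TZVP, 21.2 kcal/mol at ωB97X-D/def2-SVP, 19.4 kcal/mol at ωB97X-D/def2-TZVP and 19.0 kcal/mol at ωB97M-V/def2-TZVP. Taking the geometry's own level as the reference, in electronic energy in the gas phase, the change from B3LYP-D3(BJ)/def2-SVP to B3LYP-D3(BJ)/def2-TZVP//B3LYP-D3(BJ)/def2-SVP lowers the barrier, counted from the reactant at its lowest located minimum, by 1.8 kcal/mol. In the other direction, in electronic energy in the gas phase, the change from B3LYP-D3(BJ)/def2-SVP to ωB97X-D/def2-SVP//B3LYP-D3(BJ)/def2-SVP raises the barrier, counted from the reactant at its lowest located minimum, by 6.0 kcal/mol. Likewise, in electronic energy in the gas phase, the change from B3LYP-D3(BJ)/def2-SVP to ωB97X-D/def2-TZVP//B3LYP-D3(BJ)/def2-SVP raises the barrier, counted from the reactant at its lowest located minimum, by 4.2 kcal/mol.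

Last, where the step leads: dinitrogen departs and the diene `C=C(/C=C\C)c1ccccc1Cl` remains. The step shows a -36.3 kcal/mol reaction energy in electronic energy between the minima at the two ends of the path at ωB97M-V/def2-TZVP//B3LYP-D3(BJ)/def2-SVP in the gas phase. The same path shows a -31.5 kcal/mol reaction energy in electronic energy between the minima at the two ends of the path at B3LYP-D3(BJ)/def2-SVP in the gas phase. The calculation adds a -32.7 kcal/mol reaction energy in electronic energy between the separate, relaxed molecules of the two sides at ωB97M-V/def2-TZVP//B3LYP-D3(BJ)/def2-SVP in the gas phase. The blind forecast of -42.0 kcal/mol for the reaction energy in electronic energy between the separate, relaxed molecules of the two sides at ωB97M-V/def2-TZVP//B3LYP-D3(BJ)/def2-SVP in the gas phase lies 9.3 kcal/mol under the calculated value.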